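Let us stand at the reactant end of the path, where you have the two partners and every bond is as drawn. Here is the whole step, with labels on the reacting atoms: `COc1cc[n:4]cc1.C/C=C/[CH2:2][Br:9]>>C/C=C/[CH2:2][n+:4]1ccc(OC)cc1.[Br-:9]`. On the left you see `COc1cc[n:4]cc1`, a six-membered ring of five carbons and one nitrogen, N4, with a methoxy group on the ring carbon across from N4. N4 has two ring neighbours and carries no formal charge. Beside it you see `C/C=C/[CH2:2][Br:9]`, a chain of four carbons with one carbon-carbon double bond; its end carbon C2 is a methylene group and carries Br9. Now read the right-hand side. N4 has C2 as a third neighbour and carries a formal plus charge, and Br9 stands alone as bromide with a formal minus charge. The double bond of the chain is there on both sides. So two bonds are at stake: N4-C2 forms and C2-Br9 breaks.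

The step drawn here, read from left to right, is a Menshutkin-type alkylation of an azine at nitrogen by an alkyl halide.

Three things are open for you: the place of the transition state on the path, its height, and the order in which the two bonds change. Two conventions come with the numbers. By bond order is meant the Wiberg bond order in the IAO basis, by charge the IAO charge. Energies are given in electronic energy at B3LYP-D3(BJ)/ma-def2-SVP (with p functions on hydrogen) in a conductor-like polarizable continuum model of acetonitrile, unless something else is named, and a barrier is counted from the complex of the two partners; the geometries were optimised in that medium too.

Put your finger on C2, then look at N4 and Br9: in the calculation, at 26% of the stretch of the path in which the bonds change the electronic energy at B3LYP-D3(BJ)/ma-def2-SVP (with p functions on hydrogen) in a conductor-like polarizable continuum model of acetonitrile is 6.2 kcal/mol above the complex of the two partners, with N4-C2 at 2.55 Å (bond order 0.10), C2-Br9 at 2.40 Å (0.58).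

Where does the transition state lie? The transition state comes at 38% of the stretch of the path in which the bonds change. How high does it stand? The calculation gives a barrier of 7.0 kcal/mol in electronic energy above the complex of the two partners at B3LYP-D3(BJ)/ma-def2-SVP (with p functions on hydrogen) in a conductor-like polarizable continuum model of acetonitrile. Beside it stands a barrier of 13.5 kcal/mol in electronic energy above the complex of the two partners at ωB97M-V/def2-TZVP//B3LYP-D3(BJ)/ma-def2-SVP (with p functions on hydrogen) in a conductor-like polarizable continuum model of acetonitrile. How far have the two bonds come there? The two forming and breaking bonds have made 36% of their change in bond order at the transition state, on average: by that measure (under 40% early, over 60% late) it is early; where it lies on the way, in per cent of the stretch, is another measure.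

Do the two bonds change together or one after the other? Along the path N4-C2 lags behind C2-Br9. Take each bond on its own: C2-Br9 is half changed at 36% of the stretch of the path in which the bonds change, and N4-C2 is half changed at 65% of that stretch.

Go on along the path and put your finger back on C2, with N4 and Br9 in view: at 75% of the stretch of the path in which the bonds change the electronic energy at B3LYP-D3(BJ)/ma-def2-SVP (with p functions on hydrogen) in a conductor-like polarizable continuum model of acetonitrile is 1.3 kcal/mol below the complex of the two partners, with N4-C2 at 1.95 Å (bond order 0.58), C2-Br9 at 2.98 Å (0.09). The point at 75% of that stretch is not the path's end: its energy stands 25.9 kcal/mol above the minimum at the product end of the path. The step as drawn comes out with a -27.2 kcal/mol reaction energy in electronic energy between the minima at the two ends of the path at B3LYP-D3(BJ)/ma-def2-SVP (with p functions on hydrogen) in a conductor-like polarizable continuum model of acetonitrile.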